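In the reaction `COC(=O)C[C:1](/[CH:2]=[N:9]/C)=[N+:6]=[N-:4]>>COC(=O)C[c:1]1[cH:2][n:9](C)[n:4][n:6]1`, N9-N4 is the one bond that forms. No bond breaks as drawn. The step drawn here, read from left to right, is a ring closure of an alpha-diazoimine to a 1,2,3-triazole. The reactant is an open chain built around C1. This carbon carries the diazo unit, the imine carbon C2 and a methylene group that leads on to a methyl ester. In the diazo unit C1 is double-bonded to N6, and N6 is double-bonded to the terminal nitrogen N4. N6 bears the formal positive charge and N4 the formal negative charge. C2 carries one hydrogen and is joined by a double bond to N9, and N9 carries a methyl group. Read along the atoms, N9, C2, C1, N6 and N4 form an unbranched chain of five, with the imine nitrogen at one end and the terminal diazo nitrogen at the other, so a single link between these two ends closes a ring. That link is N9-N4, the new bond. C2-C1, a single bond in the reactant, gains double-bond character. N9-C2, C1-N6 and N6-N4, each drawn double in the reactant, become bonds of the new aromatic ring. The product is a neutral, five-membered triazole ring in which N9 bears the methyl group, C2 its hydrogen and C1 the methylene group with the ester, while N4 and N6 bear no substituent. Barriers from the reactant at its lowest located minimum, in electronic energy, in the gas phase, on geometries optimised at B3LYP-D3(BJ)/def2-SVP. From B3LYP-D3(BJ)/def2-SVP to ωB97M-V/def2-TZVP this step's barrier goes from 9.6 kcal/mol to 10.6 kcal/mol: by +1.0 kcal/mol. Its class, 65 steps computed alike, has a median of +1.9 kcal/mol for that change, with eight of ten from +0.4 kcal/mol to +2.6 kcal/mol: this step lies inside that span. A next step of this class computed alike: its barrier at B3LYP-D3(BJ)/def2-SVP plus the class's median, give or take 1.5 kcal/mol, is what to expect at ωB97M-V/def2-TZVP: it held in eight of ten or more of these steps. On this step itself 9.6 kcal/mol with the median added gives 11.5 kcal/mol, 0.9 kcal/mol from the 10.6 kcal/mol at ωB97M-V/def2-TZVP: within that allowance; with nothing added the two barriers lie 1.0 kcal/mol apart; this step is itself among the 65 steps counted.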